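`CC(C)C[C:7](=[O:5])[SiH3:8]`

Three groups sit on C7 in `CC(C)C[C:7](=[O:5])[SiH3:8]>>CC(C)C[C:7][O:5][SiH3:8]`: the oxygen O5, joined to it by a double bond; the silicon Si8, which carries three hydrogens; and a branched carbon chain. The chain reaches C7 through a methylene carbon, and the next carbon along it bears two methyl groups and one hydrogen. O5 has C7 as its one neighbour. Si8 has C7 and its three hydrogens as its four neighbours. Neither side of the reaction carries a formal charge, and neither side holds a ring.

The step drawn here, read from left to right, is a 1,2-shift of silicon from carbon to oxygen in an acylsilane.

Which atoms take part? The reacting atoms are C7, O5 and Si8. The chain stands on C7 on both sides of the arrow, and the three hydrogens stand on Si8 on both sides, so the bonds of the chain and the bonds to those hydrogens stay as drawn.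

Which bonds change? Three bonds change among these three atoms, all in the same step: one breaks, one forms, and one changes its order. Si8-C7 breaks, and C7 loses its silicon neighbour. Si8-O5 forms, a new bond that gives silicon an oxygen neighbour. C7-O5 drops to a single bond.

What is new in the product? O5 now bears two single bonds and stands between carbon and silicon. C7 now bears two bonds, one to the chain and one to O5, and no hydrogen: as drawn, it is a carbene carbon. Si8 now bears O5 and its three hydrogens.

Both barriers count from the reactant at its lowest located minimum, at B3LYP-D3(BJ)/def2-SVP in the gas phase, with geometries and harmonic frequencies of that level; in this class one molecule passes through the saddle point. The energy that vibrations keep at absolute zero, the zero-point energy, differs between starting point and saddle point: that difference is added. In electronic energy 37.2 kcal/mol, with zero-point energy 36.7 kcal/mol: this reaction's correction comes to -0.5 kcal/mol. Over 81 counted reactions of the class: a median of -0.7 kcal/mol, -1.1 kcal/mol to -0.4 kcal/mol for four in five. A margin of 0.4 kcal/mol around the electronic barrier less 0.7 kcal/mol took in at least four in five of these reactions: keep it for a further reaction. What the median correction gives here, 36.5 kcal/mol, misses the computed 36.7 kcal/mol by 0.2 kcal/mol: inside the margin. With the geometries unchanged, a better level, ωB97M-V/def2-TZVP, gives this step an electronic barrier of 29.6 kcal/mol.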